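The fluoro member: `O=[C:6]=[CH:4]F.CC(C)(C)OC[CH:1]=[O:7]>>CC(C)(C)OC[C@H:1]1[C@H:4](F)[C:6](=O)[O:7]1`. The bromo member: `O=[C:6]=[CH:4]Br.CC(C)(C)OC[CH:1]=[O:7]>>CC(C)(C)OC[C@@H:1]1[C@@H:4](Br)[C:6](=O)[O:7]1`. The two reactions drawn here belong to one class: read from left to right, each is a [2+2] cycloaddition of a ketene with a carbonyl compound to a beta-lactone.

Same in both: the aldehyde, tert-butoxyacetaldehyde, with C1 as its carbonyl carbon and O7 as its carbonyl oxygen, and a methylene joining C1 to the ether oxygen of the tert-butyl group. Same too: the ketene frame, with C4 double-bonded to C6, and C6 double-bonded to an oxygen that carries no label. Two bonds form in each reaction: C4-C1 and C6-O7. As drawn, neither reaction breaks a bond outright; C4-C6 drops to a single bond, and C1-O7 drops to a single bond. The oxygen on C6 stays a carbonyl oxygen. The one changed group is the halogen on C4: the fluoro member starts from fluoroketene, with fluorine there, and the bromo member from bromoketene, with bromine there. C4 keeps its hydrogen as well. The changed group therefore sits directly on an atom that gains a bond, C4 being one end of C4-C1, and next to C6, an end of C6-O7. Each product is a beta-lactone with a four-membered ring. Its ring runs C1, C4, C6, O7, with the halogen on C4 and the tert-butoxymethyl group on C1.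

Both levels use one set of geometries, optimised at B3LYP-D3(BJ)/def2-SVP; the zero of both barriers is the separated molecules; no lower barrier is named where the two lie within 1.0 kcal/mol; the barriers are given in electronic energy, in the gas phase. At B3LYP-D3(BJ)/def2-SVP the calculation gives 7.3 kcal/mol for the fluoro member and 14.0 kcal/mol for the bromo member; between the two lies a gap of 6.7 kcal/mol, the fluoro member being the lower. The fluoro member comes to a barrier of 9.5 kcal/mol at B3LYP-D3(BJ)/def2-TZVP, the bromo member to one of 16.7 kcal/mol: the two lie 7.2 kcal/mol apart, and the fluoro member has the lower barrier. With the change of level the fluoro member's barrier moves by +2.2 kcal/mol and the bromo member's by +2.7 kcal/mol: the gap (the bromo member's barrier less the fluoro member's) goes from +6.7 kcal/mol to +7.2 kcal/mol and so moves by 0.5 kcal/mol. Taking the counted pairs of the class together, 461 pairs of 357 reactions, a gap moves by 0.4 kcal/mol in the median where a barrier moves by 2.8 kcal/mol (sizes alone), and by 0.8 kcal/mol or less in eight pairs of ten; the order that is called at B3LYP-D3(BJ)/def2-SVP, in 338 pairs, stands at B3LYP-D3(BJ)/def2-TZVP in 323, is turned round in none and is too close to call in 15; the count takes in this pair too. When a further pair of the class is taken up, what the gap is at B3LYP-D3(BJ)/def2-SVP serves as the estimate at B3LYP-D3(BJ)/def2-TZVP, and eight of ten stay within 0.8 kcal/mol of that; against a gap's 0.4 kcal/mol, a barrier's own median move is 2.8 kcal/mol: twice as much or more; these numbers are on the change of level alone, not on how true either level is. This pair's gap moves by 0.5 kcal/mol, within the allowance of 0.8 kcal/mol; the fluoro member has the lower barrier at B3LYP-D3(BJ)/def2-SVP and at B3LYP-D3(BJ)/def2-TZVP alike: the order holds.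

How often such an estimate holds was counted on some computed cases of the class; for further cases it may hold less often.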